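Take the reaction `O=[C:7]=[CH:8]Br.C1CC([CH:4]=[O:3])C1>>O=[C:7]1[C@@H:8](Br)[C@H:4](C2CCC2)[O:3]1` and find the bonds to be made and broken: C8-C4 and C7-O3 are new, and no bond is lost outright. As drawn, from left to right, this step is a [2+2] cycloaddition of a ketene with a carbonyl compound to a beta-lactone. What gives way for the two new bonds? C8-C7 drops to a single bond, and C4-O3 drops to a single bond. Now look at the molecules, starting on the left. In the ketene `O=[C:7]=[CH:8]Br`, C7 is doubly bonded both to its own oxygen and to C8, and C8 carries one hydrogen and one bromine atom. The partner `[O:3]=[CH:4]C1CCC1` is an aldehyde: C4 is its carbonyl carbon, doubly bonded to O3, and C4 carries one hydrogen and a cyclobutane ring, attached through a single ring carbon. What stands on the right? You find one molecule, `O=[C:7]1[O:3][C@@H:4](C2CCC2)[C@@H:8]1Br`, with a four-membered ring that runs C7, C8, C4, O3 and back to C7. In that ring, C7 is a carbonyl carbon, and O3 is the oxygen between two carbons. C8 and C4 are both stereocentres, and the product is drawn as a single stereoisomer with both configurations defined. One set of geometries, optimised at B3LYP-D3(BJ)/def2-SVP, serves both levels; by reaction energy is meant the difference between the separate, relaxed molecules of the two sides; electronic energies in the gas phase are used throughout. The reaction energy of this step is -37.7 kcal/mol at B3LYP-D3(BJ)/def2-SVP, -31.7 kcal/mol at B3LYP-D3(BJ)/def2-TZVP; the shift is +6.0 kcal/mol. In this class, with 383 steps counted, the same change of level shifts the reaction energy by +6.3 kcal/mol in the median, by +5.4 kcal/mol to +7.4 kcal/mol in eight of ten; this step, one of those counted, lies inside that span. For a further step of this class, add 6.3 kcal/mol to the value at B3LYP-D3(BJ)/def2-SVP, and the result estimates that step's reaction energy at B3LYP-D3(BJ)/def2-TZVP, usually to within 1.1 kcal/mol (how far that span reaches from its median); it is the shift's spread that the margin measures: how near either level comes to the true value is another matter. This step by the rule: -37.7 kcal/mol plus 6.3 kcal/mol comes to -31.4 kcal/mol; the value computed at B3LYP-D3(BJ)/def2-TZVP is -31.7 kcal/mol; the two values lie 0.3 kcal/mol apart, inside the margin.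

How often such an estimate holds was counted on some computed cases of the class; for further cases it may hold less often.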